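`C[C@@:4]12C[C@@H](Sc3ccccc3)[C@@H:7]([CH:3]=[N:8]1)[N:5]=[N:6]2`

Two bonds have to break in this step, C4-N6 and N5-C7, and as drawn no bond forms between atoms that were apart: `C[C@@:4]12C[C@@H](Sc3ccccc3)[C@@H:7]([CH:3]=[N:8]1)[N:5]=[N:6]2>>C[C:4]1=[N:8][CH:3]=[CH:7][C@H](Sc2ccccc2)C1.[N:5]#[N:6]`. In `C[C@@:4]12C[C@@H](Sc3ccccc3)[C@@H:7]([CH:3]=[N:8]1)[N:5]=[N:6]2` the atoms C4 and C7 are the two bridgeheads of a bicycle with three bridges of two atoms each. One bridge is N6 and N5, joined by a double bond, with N6 on C4 and N5 on C7. The second is N8 and C3, also joined by a double bond, with N8 on C4 and C3 on C7. The third bridge is a methylene carbon on C4 and a carbon on C7 that carries the sulfur of the phenylthio group. C4 also bears a methyl group. Both breaking bonds belong to the bridge of N6 and N5, one at each bridgehead. With both gone, N5 and N6 leave as `[N:5]#[N:6]`, and the remaining two bridges make up the six-membered ring of `C[C:4]1=[N:8][CH:3]=[CH:7][C@H](Sc2ccccc2)C1`, which holds C4, N8, C3, C7 and the two carbons of the third bridge. Comparing the two drawings, N6-N5 ends as the triple bond of dinitrogen, C4-N8 rises to a double bond, C7-C3 rises to a double bond and C3-N8 drops to a single bond. The carbon bearing sulfur keeps its bonds to sulfur, to C7 and to the methylene carbon in both drawings.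

The step drawn here, read from left to right, is a retro-Diels-Alder loss of dinitrogen from the bridged adduct of an azine and an alkene or allene.

For the energies, the level is B3LYP-D3(BJ)/def2-SVP in the gas phase, the energies are given in electronic energy and a barrier is counted from the minimum at the reactant end of the path, unless something else is named. For the bonds, bond orders are Wiberg bond orders in the IAO basis and charges are IAO charges. How high is the transition state for breaking C4-N6 and N5-C7? The calculation gives a barrier that comes to 6.0 kcal/mol above the minimum at the reactant end of the path, in electronic energy at B3LYP-D3(BJ)/def2-SVP in the gas phase. Beside it stands a barrier that comes to 9.4 kcal/mol above the minimum at the reactant end of the path, in electronic energy at ωB97M-V/def2-TZVP//B3LYP-D3(BJ)/def2-SVP in the gas phase. Where does the transition state lie? The transition state lies at 25% of the stretch of the path in which the bonds change. How far have the two breaking bonds come at that point? Early or late is judged here by the bond orders: on average the two breaking bonds have come 36% of their way at the transition state (early under 40%, late over 60%), which makes it early; the place on the way, in per cent of the stretch, is a second measure. Along the path the bonds change in one stage.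

How do C4-N6 and N5-C7 stand further down the stretch? Once 52% of the stretch of the path in which the bonds change lies behind, the electronic energy at B3LYP-D3(BJ)/def2-SVP in the gas phase has come to 3.7 kcal/mol below the minimum at the reactant end of the path; C4-N6 measures 2.05 Å (bond order 0.24), N5-C7 measures 2.12 Å (0.23). At C4, N6, N5 and C7 the stretch then runs on, and once 95% of that stretch lies behind, the energy has come to -22.6 kcal/mol; C4-N6 measures 2.46 Å (bond order 0.05), N5-C7 measures 2.51 Å (0.05). From the point at 95% of that stretch the energy has 16.1 kcal/mol yet to fall to the minimum at the product end of the path. The step comes out with a reaction energy of -38.7 kcal/mol between the minima at the two ends of the path, in electronic energy at B3LYP-D3(BJ)/def2-SVP in the gas phase.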